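Notes on one pair, the acetoxymethyl member and then the 2-methoxyphenyl member: `CC(=O)OC[C:9]1=[C:4](C#N)[C@@H:3]2O[C@H:2]1[CH:7]=[CH:1]2>>CC(=O)OC[C:9]#[C:4]C#N.o1[cH:3][cH:1][cH:7][cH:2]1` and `COc1ccccc1[C:9]1=[C:4](C#N)[C@H:3]2O[C@@H:2]1[CH:7]=[CH:1]2>>COc1ccccc1[C:9]#[C:4]C#N.o1[cH:3][cH:1][cH:7][cH:2]1`. The pair shown is made of two reactions of a single class: from left to right as drawn, a retro-Diels-Alder loss of an alkyne from a 7-oxanorbornadiene to a furan each time.

Same in both: the core. Each left-hand side is one bicyclic molecule, a six-membered carbon ring running C1, C7, C2, C9, C4, C3, with an oxygen bridging C2 and C3 and a cyano group on C4. Its two double bonds are C1-C7 and C9-C4. Each right-hand side is two separate molecules. One is furan, identical for both members, its five-membered ring made of C1, C2, C3, C7 and the bridging oxygen. The other is an alkyne built on C9 and C4, cyano group still on C4.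

Bond changes, told once for both: C3-C4 and C2-C9 break, and that cuts the bicycle into those two molecules. No pair of atoms unbonded on the left ends up bonded on the right. C9-C4 goes from double to triple. C3-C1 and C7-C2 each rise to a double bond, and C1-C7 drops to a single bond.

The one thing changed is the group on C9. In the acetoxymethyl member it is bonded to C9 through its methylene carbon. In the 2-methoxyphenyl member it is a benzene ring bonded to C9 through one ring carbon, with the methoxy group on the neighbouring ring carbon. Either way the group sits directly on an atom whose bonds change, on both sides: C9 is bonded to C2 and C4 on the left, to C4 alone on the right.

What is compared throughout is the electronic reaction energy at B3LYP-D3(BJ)/def2-SVP; in the solvent model no structure is relaxed again: reactants and products stand as optimised in the gas phase; for both members the reaction energy is taken between the separate, relaxed molecules of the two sides, right-hand side less left-hand side; two reaction energies within 1.0 kcal/mol of each other are too close to call; otherwise the more negative one is named as the lower. The reaction energies in the gas phase are 17.2 kcal/mol (the acetoxymethyl member) and 13.8 kcal/mol (the 2-methoxyphenyl member); the difference comes to 3.4 kcal/mol, and the lower value belongs to the 2-methoxyphenyl member. In a conductor-like polarizable continuum model of acetonitrile the acetoxymethyl member shows a reaction energy of 17.7 kcal/mol, the 2-methoxyphenyl member one of 13.9 kcal/mol: a difference of 3.8 kcal/mol, and the 2-methoxyphenyl member lies lower. The difference, the 2-methoxyphenyl member's reaction energy less the acetoxymethyl member's, is what a formal exchange would cost or give: the 2-methoxyphenyl member's reaction forwards together with the acetoxymethyl member's backwards. On going from the gas phase to the conductor-like model of acetonitrile the reaction energy of the acetoxymethyl member shifts by +0.5 kcal/mol, the one of the 2-methoxyphenyl member by +0.1 kcal/mol; the difference was -3.4 kcal/mol and becomes -3.8 kcal/mol: a change of 0.4 kcal/mol. From 157 reactions of this class 202 pairs were formed and counted: 0.4 kcal/mol is the median size of a difference's change, 1.0 kcal/mol that of a reaction energy's shift; in eight pairs out of ten the change is 0.8 kcal/mol or less; 108 pairs can be ranked in the gas phase, and in the conductor-like model of acetonitrile the ranking is unchanged in 99, reversed in none and lost, as too close, in 9; that count includes this pair. If the pair is a new one of this class, the difference in the conductor-like model of acetonitrile can be put equal to the one in the gas phase, a rule that is off by 0.8 kcal/mol or less eight times out of ten; of the 108 ranked pairs the ranking survives in 99; one reaction energy alone shifts by 1.0 kcal/mol in the median, at least double the 0.4 kcal/mol of a difference; the 0.8 kcal/mol reflects how the differences scatter, not how accurate the continuum model is. The rule, applied to this pair, misses by 0.4 kcal/mol, within the 0.8 kcal/mol allowed; the ranking is the same both times: the 2-methoxyphenyl member lies lower in the gas phase and in the conductor-like model of acetonitrile.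

How often such an estimate holds was counted on some computed cases of the class; for further cases it may hold less often.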